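`C[C:9]1=[C:3](F)[CH2:2][S:8](=O)(=O)[CH2:1]1>>C[C:9]([C:3](F)=[CH2:2])=[CH2:1].O=[S:8]=O`

`C[C:9]1=[C:3](C2CCCC2)[CH2:2][S:8](=O)(=O)[CH2:1]1>>C[C:9]([C:3](C1CCCC1)=[CH2:2])=[CH2:1].O=[S:8]=O`

Read from left to right, both reactions drawn here are of one class: each is a cheletropic loss of sulfur dioxide from a 3-sulfolene to a diene.

One swap separates the two drawings: the fluoro member carries a fluorine atom on C3, the cyclopentyl member a cyclopentyl ring joined to C3 through one of its ring carbons. Everything else is shared. Each reactant is a five-membered ring of four carbons and one sulfur. Going round the ring: S8, C2, C3, C9, C1, back to S8. S8 carries two double-bonded oxygens, C3-C9 is the ring double bond, and C9 bears a methyl group. C2 and C1 are methylene carbons, each bonded to S8. The bonds that break are C2-S8 and C1-S8, and S8 leaves with its two oxygens. No new bond joins atoms that were apart. In the remaining carbon chain, C2-C3 rises to a double bond, C9-C1 rises to a double bond and C3-C9 drops to a single bond. Position of the swapped group, for later: C3 is in neither breaking bond, but it is directly bonded to C2, which loses its bond to S8. The products are sulfur dioxide and an open-chain diene running C2, C3, C9, C1, with the varied group on C3 and the methyl group on C9.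

The energies at both levels rest on the geometries optimised at B3LYP-D3(BJ)/def2-SVP; for either member a barrier is the height above the reactant at its lowest located minimum; electronic energy and the gas phase apply to every barrier here; no lower barrier is named where the two lie within 1.0 kcal/mol.

At B3LYP/def2-SVP one finds a barrier of 19.9 kcal/mol for the fluoro member and of 22.1 kcal/mol for the cyclopentyl member: the fluoro member has the lower barrier, by 2.2 kcal/mol.

At B3LYP-D3(BJ)/def2-SVP, the fluoro member has a barrier of 20.0 kcal/mol and the cyclopentyl member one of 21.1 kcal/mol, a gap of 1.1 kcal/mol with the fluoro member as the lower.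

From B3LYP/def2-SVP to B3LYP-D3(BJ)/def2-SVP the fluoro member's barrier moves by +0.1 kcal/mol and the cyclopentyl member's by -1.0 kcal/mol; taken as the cyclopentyl member's barrier less the fluoro member's, the gap is +2.2 kcal/mol at B3LYP/def2-SVP and +1.1 kcal/mol at B3LYP-D3(BJ)/def2-SVP, a move of 1.1 kcal/mol.

For the 397 pairs counted in this class, which 293 reactions make up, barriers move by 0.7 kcal/mol in the median, gaps by 0.5 kcal/mol, each taken without its sign; in eight of ten pairs the gap moves by 1.1 kcal/mol at most; of the 246 pairs whose gap is called at B3LYP/def2-SVP, the order at B3LYP-D3(BJ)/def2-SVP is the same in 192, the reverse in none and too close to call in 54; this pair is one of those counted.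

As for a further pair of this class, the gap at B3LYP/def2-SVP carries over to B3LYP-D3(BJ)/def2-SVP as it is, within 1.1 kcal/mol in eight cases of ten; a single barrier moves further, though by less than twice as much: 0.7 kcal/mol in the median against 0.5 kcal/mol; these numbers leave aside how near either level comes to the truth.

This pair's gap moves by 1.1 kcal/mol, within the allowance of 1.1 kcal/mol; the order of the two holds, with the fluoro member the lower at B3LYP/def2-SVP as at B3LYP-D3(BJ)/def2-SVP.

How often such an estimate holds was counted on some computed cases of the class; for further cases it may hold less often.

With the geometries unchanged, a better level, ωB97M-V/def2-TZVP, gives barriers of 33.9 kcal/mol for the fluoro member and 36.1 kcal/mol for the cyclopentyl member.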